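Here is today's step on the board: `FC(F)(F)[C:4]1=[CH:2][C@@H:6](c2ccc(Br)cc2)[O:1]1>>FC(F)(F)[C:4](/[CH:2]=[CH:6]/c1ccc(Br)cc1)=[O:1]`. Start with the bonds. O1-C6 breaks, and that is the one bond drawn as broken. What about the others? O1-C4 rises to a double bond, C2-C6 rises to a double bond, and C4-C2 drops to a single bond. The reactant holds a four-membered ring with one oxygen in it, and the product holds no ring apart from the bromophenyl group. C4 carries the trifluoromethyl group. C6 carries the bromophenyl group and one hydrogen.

As drawn, from left to right, this step is a four-electron ring opening of a 2H-oxete.

So what do you want to know? How high is the saddle point between these two structures? From where do you count it? What becomes of the number when you keep the geometries and change the level? And what does a solvent do to it?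

Let us fix our terms: the level here is ωB97M-V/def2-TZVP//B3LYP-D3(BJ)/def2-SVP in the gas phase and the kind of energy electronic energy, save where another is named; a barrier is measured from the reactant at its lowest located minimum. For this step, the calculation arrives at a barrier in electronic energy above the reactant at its lowest located minimum at ωB97M-V/def2-TZVP//B3LYP-D3(BJ)/def2-SVP in the gas phase that comes to 19.4 kcal/mol.

Where else can you start the count? The path itself has a reactant end, with a minimum of its own. Start from there, and the step has a barrier in electronic energy above the minimum at the reactant end of the path at ωB97M-V/def2-TZVP//B3LYP-D3(BJ)/def2-SVP in the gas phase that comes to 19.4 kcal/mol.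

Now hold the structures still and change the level. Keeping the structures of the saddle point and of the minima on both sides as B3LYP-D3(BJ)/def2-SVP gave them, the barrier in electronic energy above the reactant at its lowest located minimum in the gas phase is 15.0 kcal/mol at B3LYP-D3(BJ)/def2-SVP, 19.1 kcal/mol at PBE0-D3(BJ)/def2-SVP, 17.2 kcal/mol at PBE0-D3(BJ)/def2-TZVP, 19.1 kcal/mol at ωB97X-D/def2-TZVP and 19.4 kcal/mol at ωB97M-V/def2-TZVP.

How far does each level stand from the one that made the geometries? Start with a change of functional: from B3LYP-D3(BJ)/def2-SVP to PBE0-D3(BJ)/def2-SVP//B3LYP-D3(BJ)/def2-SVP the barrier, counted from the reactant at its lowest located minimum, rises by 4.1 kcal/mol; both barriers are in electronic energy in the gas phase. Keep that functional and take the triple-zeta basis: from B3LYP-D3(BJ)/def2-SVP to PBE0-D3(BJ)/def2-TZVP//B3LYP-D3(BJ)/def2-SVP the barrier, counted from the reactant at its lowest located minimum, rises by 2.2 kcal/mol; both barriers are in electronic energy in the gas phase. Now the third comparison: from B3LYP-D3(BJ)/def2-SVP to ωB97X-D/def2-TZVP//B3LYP-D3(BJ)/def2-SVP the barrier, counted from the reactant at its lowest located minimum, rises by 4.1 kcal/mol; both barriers are in electronic energy in the gas phase.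

What about a solvent? You have two solvents here, each in two continuum models. Take the first solvent: the barrier, counted from the reactant at its lowest located minimum, falls by 2.1 kcal/mol on the way from the gas phase into a conductor-like polarizable continuum model of acetonitrile, at B3LYP-D3(BJ)/def2-SVP, in electronic energy. With its second model, the barrier, counted from the reactant at its lowest located minimum, falls by 1.8 kcal/mol on the way from the gas phase into the SMD (solvation model based on density) continuum model of acetonitrile, at B3LYP-D3(BJ)/def2-SVP, in electronic energy. Now the other solvent: the barrier, counted from the reactant at its lowest located minimum, falls by 1.1 kcal/mol on the way from the gas phase into a conductor-like polarizable continuum model of toluene, at B3LYP-D3(BJ)/def2-SVP, in electronic energy. With its second model, the barrier, counted from the reactant at its lowest located minimum, falls by 1.1 kcal/mol on the way from the gas phase into the SMD (solvation model based on density) continuum model of toluene, at B3LYP-D3(BJ)/def2-SVP, in electronic energy.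

And where does the step lead? The path ends with a -33.3 kcal/mol reaction energy in electronic energy between the minima at the two ends of the path at B3LYP-D3(BJ)/def2-SVP in the gas phase. The step shows a -27.4 kcal/mol reaction energy in electronic energy between the minima at the two ends of the path at ωB97M-V/def2-TZVP//B3LYP-D3(BJ)/def2-SVP in the gas phase.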